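Take the step as drawn, `O=C(C(F)(F)F)[C:6]#[N+:1][S-:7].FC(F)(F)[N:8]=[CH2:5]>>O=C(C(F)(F)F)[C:6]1=[N:1][S:7][N:8](C(F)(F)F)[CH2:5]1`, and ask what sits on the reacting atoms. C6 bears a carbonyl group, and that carbonyl carbon carries a trifluoromethyl group. N1 lies between C6 and S7, with a formal positive charge on N1 and a formal negative charge on S7. In the second molecule, C5 is a methylene end, double-bonded to N8, and N8 bears another trifluoromethyl group.

As drawn, from left to right, this step is a 1,3-dipolar cycloaddition of a nitrile sulfide to an imine. This way round is one of two ways in which these two partners could add; calculation alone does not settle which way such partners take in an experiment.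

What must change? C6-C5 forms and S7-N8 forms, so two bonds close a five-membered ring. C5-N8 drops to a single bond, and C6-N1 drops from a triple to a double bond. The drawing shows all this and gives no energy. The saddle point and the minima on both sides were optimised at B3LYP-D3(BJ)/def2-SVP, and every other level here is a single point on those geometries. A sceptic has three things to ask. How high is the barrier at the level of the geometry? What do the other levels give for this saddle point? How far does each of them stand from the first number?

Before any energy, the terms: unless something else is named, an energy here is an electronic energy at B3LYP-D3(BJ)/def2-SVP in the gas phase and a barrier is counted from the separated molecules. The calculation places the saddle point at a 3.9 kcal/mol barrier above the separated molecules, in electronic energy at B3LYP-D3(BJ)/def2-SVP in the gas phase.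

What does the level with another basis set in its name report? A single point there brings an 11.3 kcal/mol barrier above the separated molecules, in electronic energy at B3LYP/6-31G(d)//B3LYP-D3(BJ)/def2-SVP in the gas phase. And what of another functional on the basis set of the geometry's level? Its single point brings a 7.9 kcal/mol barrier above the separated molecules, in electronic energy at ωB97X-D/def2-SVP//B3LYP-D3(BJ)/def2-SVP in the gas phase.

A barrier is one end of the question; what of the product? The ring product comes out with a reaction energy that comes to -36.5 kcal/mol between the separate, relaxed molecules of the two sides, in electronic energy at B3LYP-D3(BJ)/def2-SVP in the gas phase. The second level assigns it a reaction energy that comes to -29.2 kcal/mol between the separate, relaxed molecules of the two sides, in electronic energy at B3LYP/6-31G(d)//B3LYP-D3(BJ)/def2-SVP in the gas phase. The third level returns a reaction energy that comes to -43.9 kcal/mol between the separate, relaxed molecules of the two sides, in electronic energy at ωB97X-D/def2-SVP//B3LYP-D3(BJ)/def2-SVP in the gas phase.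

Back to the saddle point: how large is each shift in its barrier, taken in the order of the levels above? Going from B3LYP-D3(BJ)/def2-SVP to B3LYP/6-31G(d)//B3LYP-D3(BJ)/def2-SVP, in electronic energy in the gas phase, raises the barrier, counted from the separated molecules, by 7.4 kcal/mol. As for the remaining level, going from B3LYP-D3(BJ)/def2-SVP to ωB97X-D/def2-SVP//B3LYP-D3(BJ)/def2-SVP, in electronic energy in the gas phase, raises the barrier, counted from the separated molecules, by 4.0 kcal/mol.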